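How close do the two reacting carbons stand at the transition state of this step, and how high is the barrier there?

The step as drawn is `C1CNc2c(c(=O)[nH]nc2Cc2[c:1]c(c(F)cc2)N(C(CCCC(C)=O)=O)C[CH:9]=[CH2:7])C1>>C(c1n[nH]c(=O)c2CCCNc12)c1ccc(c2N(C[C@H:9]([CH2:7])[c:1]21)C(CCCC(C)=O)=O)F`. In kind, the step is a five-membered ring closure by an aryl radical onto an allyl group.

In the reactant, the radical centre is C1, a ring carbon flanked by the carbon that bears nitrogen and the carbon that bears a methylene link to a fused bicyclic heterocycle. Fluorine stands on the other neighbour of the nitrogen-bearing carbon. The nitrogen carries the allyl group, with C9 as its inner alkene carbon and C7 as its terminal one. The same nitrogen also carries an acyl chain with a methyl ketone. C9-C1 is the one bond drawn as new. The C7-C9 double bond falls to a single bond, and in the product the radical centre is C7.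

Two questions remain open from the drawing alone. What separates C9 from C1 at the saddle point? And does C7-C9 there look like the double bond of the reactant or the single bond of the product?

The reactant has C7-C9 of length 1.32 Å at the path's start. The optimised transition state has a C9-C1 distance of 2.29 Å at the transition state, beside a C7-C9 separation of 1.35 Å at the saddle point. The product shows a C9-C1 separation of 1.53 Å at the end of the path, beside C7-C9 at 1.48 Å at the path's end.

What, then, does the step cost in energy? For this step, the zero is the path's first minimum, with gas-phase electronic energy. Both energies and geometries rest on OrbMol v2, a neural network potential. The calculation finds a 3.7 kcal/mol barrier. And where does the step finish? The product side comes with a reaction energy of -30.5 kcal/mol, from one end of the path to the other. The path began from a single initial conformer. The potential was fitted to ωB97M-V/def2-TZVPD.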